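A cyano group, a methoxy group and two methyl groups sit on or next to the reacting atoms of `C/[N+:8]([CH2-:7])=[CH:1]/C#N.CO/[CH:9]=[CH:3]/C>>CO[C@@H:9]1[C@H:1](C#N)[N:8](C)[CH2:7][C@H:3]1C`. As drawn, from left to right, this step is a 1,3-dipolar cycloaddition of an azomethine ylide to an alkene.

One molecule, `[CH2-:7]/[N+:8](C)=[CH:1]\C#N`, is the ylide. Its nitrogen, N8, carries a formal positive charge and three carbon substituents: a methyl group, the methylene end C7, which carries the formal negative charge, and C1, drawn with a double bond to nitrogen. C1 bears one hydrogen and the cyano group; C7 bears two hydrogens. The other molecule, `C/[CH:3]=[CH:9]/OC`, is the alkene, with its methoxy and methyl groups drawn trans across the double bond between C9 and C3. C9 bears one hydrogen and the methoxy group, attached through oxygen; C3 bears one hydrogen and the methyl group.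

Two bonds form, each joining one end of the ylide to one end of the alkene. C1-C9 links the carbon bearing the cyano group to the carbon bearing the methoxy group, and C7-C3 links the methylene end to the carbon bearing the methyl group. C9-C3 drops to a single bond. The carbon-nitrogen double bond of the ylide is drawn single in the product, and the formal charges on N8 and C7 are gone. No bond breaks and no atom leaves.

What is new in the product, `CO[C@H:9]1[C@H:3](C)[CH2:7][N:8](C)[C@H:1]1C#N`, is a five-membered ring, a pyrrolidine, with defined configuration drawn at C1, C9 and C3. The transition state of this step has the endo shape. Endo and exo go by the alkene's methyl group here, and not by its ether group.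

Both barriers are electronic energies in the gas phase, counted from the separated molecules, on geometries from B3LYP-D3(BJ)/def2-SVP. From B3LYP-D3(BJ)/def2-SVP to ωB97M-V/def2-TZVP this step's barrier goes from 2.0 kcal/mol to 6.3 kcal/mol: by +4.3 kcal/mol. The 61 steps of its class computed alike show +3.5 kcal/mol in the median for that change, eight of ten between +2.9 kcal/mol and +4.7 kcal/mol: this step lies inside that span. Add the class's median to a barrier at B3LYP-D3(BJ)/def2-SVP: in eight of ten or more of these steps the sum lay within 1.2 kcal/mol of the barrier at ωB97M-V/def2-TZVP; on a next step of the class allow for as much. On this step itself 2.0 kcal/mol with the median added gives 5.5 kcal/mol, 0.8 kcal/mol from the 6.3 kcal/mol at ωB97M-V/def2-TZVP: within that allowance.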